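`CC(C)/[CH:9]=[S+:8]/[O-:3].Clc1ccc([C:2]#[CH:4])cc1>>CC(C)[C@@H:9]1[S:8][O:3][CH:4]=[C:2]1c1ccc(Cl)cc1`

`CC(C)/[CH:9]=[S+:8]/[O-:3].CC(C)(C)[C:2]#[CH:4]>>CC(C)[C@H:9]1[S:8][O:3][CH:4]=[C:2]1C(C)(C)C`

As drawn, from left to right, either reaction is a 1,3-dipolar cycloaddition of a sulfine (a thiocarbonyl oxide) to an alkyne.

The sulfine stays the same in both reactions: the 4-chlorophenyl member and the tert-butyl member start from one molecule, with an isopropyl group and a hydrogen on C9, a C9-S8 double bond, and O3 on S8. As drawn, S8 carries the positive charge and O3 the negative one. The partner in each reaction is a terminal alkyne, with the triple bond C2-C4 and a hydrogen on C4.

The bond changes are shared as well. Two bonds form: C9-C2 and O3-C4. No bond is drawn as breaking. C9-S8 drops to a single bond, and C2-C4 ends up as a double bond. S8 and O3 stay joined, so the product is a ring of five atoms, C9, S8, O3, C4 and C2, with its double bond between C2 and C4 and no formal charges.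

The one change is the group on C2, an atom that gains a bond in the reaction. In the 4-chlorophenyl member, a benzene ring stands directly on C2, with the chlorine at the para position of that ring. In the tert-butyl member, C2 carries a carbon bearing three methyl groups. In each product this group sits on the ring next to C9, which keeps its isopropyl group.

The zero of both barriers is the separated molecules; both kinds of energy are computed on one set of geometries, optimised at B3LYP-D3(BJ)/def2-SVP, with the harmonic frequencies from there; all barriers here come from one level, B3LYP-D3(BJ)/def2-SVP, in the gas phase; gaps of 1.0 kcal/mol or less are left uncalled; the free energies are for 298.15 K, each molecule taken as an ideal gas at 1 atm; two freely moving molecules have become one body at the saddle point, which trades translation and rotation for vibration, and the free energy counts this trade where the electronic energy does not.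

The 4-chlorophenyl member comes to a barrier of 9.8 kcal/mol in electronic energy, the tert-butyl member to one of 14.9 kcal/mol; the gap is 5.1 kcal/mol, and the lower barrier is the 4-chlorophenyl member's.

In free energy one finds a barrier of 23.1 kcal/mol for the 4-chlorophenyl member and of 28.8 kcal/mol for the tert-butyl member; the 4-chlorophenyl member's is the lower by 5.7 kcal/mol.

With the change of the kind of energy the 4-chlorophenyl member's barrier moves by +13.3 kcal/mol and the tert-butyl member's by +13.9 kcal/mol; taken as the tert-butyl member's barrier less the 4-chlorophenyl member's, the gap is +5.1 kcal/mol in electronic energy and +5.7 kcal/mol in free energy, a move of 0.6 kcal/mol.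

Across 562 counted pairs of 457 reactions in this class, the same change of the kind of energy moves a barrier by 13.5 kcal/mol in the median and a pair's gap by 0.4 kcal/mol, sizes without sign; eight of ten gaps move by 0.7 kcal/mol or less; of the 276 pairs whose gap is called in electronic energy, the order in free energy is the same in 221, the reverse in none and too close to call in 55; the count takes in this pair too.

Where a further pair of the class comes in, the estimate of the gap in free energy is the gap in electronic energy, to within 0.7 kcal/mol in eight cases of ten; a single barrier is another matter: its median move, 13.5 kcal/mol, is at least twice the gap's, 0.4 kcal/mol; these numbers leave aside how near the harmonic treatment comes to the truth.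

Worked on this pair: a move of 0.6 kcal/mol, within the allowance of 0.7 kcal/mol; the order of the two holds, with the 4-chlorophenyl member the lower in electronic energy as in free energy.

How often such an estimate holds was counted on some computed cases of the class; for further cases it may hold less often.

A basis as small as def2-SVP describes oxidised sulfur poorly. Outside that comparison, on the same geometries, the more reliable ωB97M-V/def2-TZVP gives electronic barriers of 21.2 kcal/mol for the 4-chlorophenyl member and 25.9 kcal/mol for the tert-butyl member.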